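`C[N+:8](C)([O-:3])[CH2:4][C:7]#[C:2]C1CCCC1>>C[N:8](C)[O:3][C:2](C1CCCC1)=[C:7]=[CH2:4]`

`C[N+:8](C)([O-:3])[CH2:4][C:7]#[C:2]c1ccc(C#N)cc1>>C[N:8](C)[O:3][C:2](c1ccc(C#N)cc1)=[C:7]=[CH2:4]`

Read from left to right, both reactions drawn here are of one class: each is a [2,3] shift of propargylamine N-oxides to O-allenyl hydroxylamines.

Notes to self. Same in both members: N8 carries two methyl groups and a formal plus charge, and it is bonded to O3, which has a formal minus charge. N8 is also bonded to the methylene carbon C4, C4 to the alkyne carbon C7, and C7 by a triple bond to C2. That gives the chain O3, N8, C4, C7, C2 in each reactant, with O3 and C2 at its two ends.

The drawn change is the same for the cyclopentyl member and the 4-cyanophenyl member: C2-O3 forms and C4-N8 breaks, in the same step. C7-C4 rises to a double bond, and C2-C7, drawn triple in the reactant, is drawn double in the product. The formal charges on N8 and O3 are gone on the right-hand side, and those two atoms stay bonded to each other.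

The one group that differs sits directly on C2, the atom that gains the bond to O3. In the cyclopentyl member it is a saturated carbocycle, attached through one ring carbon. In the 4-cyanophenyl member it is a benzene ring, with the cyano group on the ring carbon opposite the point of attachment.

Each product is an allene: C4 is its methylene end, C7 its central carbon, and C2 its other end, which holds the varied group and O3. O3 connects to a neutral N8 that keeps its two methyl groups.

No structure is optimised anew in the solvent model: the geometries are the gas-phase ones; gaps of 1.0 kcal/mol or less are left uncalled; the barriers are given in electronic energy, all of them at B3LYP-D3(BJ)/def2-SVP; a barrier means, for both members, the height above the reactant at its lowest located minimum.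

In the gas phase one finds a barrier of 13.1 kcal/mol for the cyclopentyl member and of 11.2 kcal/mol for the 4-cyanophenyl member: the 4-cyanophenyl member has the lower barrier, by 1.9 kcal/mol.

In a conductor-like polarizable continuum model of toluene the calculation gives 15.8 kcal/mol for the cyclopentyl member and 13.7 kcal/mol for the 4-cyanophenyl member: the two lie 2.1 kcal/mol apart, and the 4-cyanophenyl member has the lower barrier.

The change from the gas phase to the conductor-like model of toluene moves the cyclopentyl member's barrier by +2.7 kcal/mol and the 4-cyanophenyl member's by +2.5 kcal/mol; taken as the 4-cyanophenyl member's barrier less the cyclopentyl member's, the gap is -1.9 kcal/mol in the gas phase and -2.1 kcal/mol in the conductor-like model of toluene, a move of 0.2 kcal/mol.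

For the 46 pairs counted in this class, which 36 reactions make up, 1.6 kcal/mol is the median size of a barrier's move and 0.2 kcal/mol that of a gap's; eight of ten gaps move by 0.4 kcal/mol or less; where the gap is called in the gas phase, in 18 pairs, the order holds in the conductor-like model of toluene in 15, turns in none and is too close to call in 3; this pair is one of those counted.

With a further pair of the class in view, carry the gap over from the gas phase to the conductor-like model of toluene unchanged and allow 0.4 kcal/mol, which covers eight cases of ten; the barriers themselves move at least twice as far: 1.6 kcal/mol in the median against 0.2 kcal/mol; how true the continuum model is lies outside these numbers.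

Worked on this pair: a move of 0.2 kcal/mol, within the allowance of 0.4 kcal/mol; the pair's order holds: the 4-cyanophenyl member has the lower barrier in the gas phase and in the conductor-like model of toluene.

How often such an estimate holds was counted on some computed cases of the class; for further cases it may hold less often.

B3LYP-D3(BJ)/def2-SVP puts the gas-phase barriers too low: on the same geometries ωB97M-V/def2-TZVP gives 22.5 kcal/mol for the cyclopentyl member and 20.0 kcal/mol for the 4-cyanophenyl member.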